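Start with what hangs on the reacting atoms. In the diazo partner `[CH2:3]=[N+:4]=[N-:8]`, C3 is a bare methylene end with two hydrogens, N4 is the central nitrogen with the formal plus charge, and N8 is the terminal nitrogen with the formal minus charge and no group on it. In the alkyne `C[C:6]#[C:7]c1ccc(Cl)cc1`, C6 carries a methyl group and C7 carries a chlorophenyl ring, so the two ends of the triple bond are different.

The step as drawn joins the two: `[CH2:3]=[N+:4]=[N-:8].C[C:6]#[C:7]c1ccc(Cl)cc1>>C[C:6]1=[C:7](c2ccc(Cl)cc2)[CH2:3][N:4]=[N:8]1`

The step drawn here, read from left to right, is a 1,3-dipolar cycloaddition of a diazo compound to an alkyne.

Reading the drawing from left to right, two bonds form: C3-C7 and N8-C6. The methylene carbon goes to the carbon bearing the chlorophenyl ring, and the terminal nitrogen goes to the carbon bearing the methyl group. C3-N4 drops to a single bond. C7-C6 is drawn triple on the left and double on the right. Both formal charges are gone on the right, and the methyl group and the chlorophenyl ring stay on C6 and C7. The product `C[C:6]1=[C:7](c2ccc(Cl)cc2)[CH2:3][N:4]=[N:8]1` holds a five-membered ring with two nitrogens side by side. In that ring C3 is bonded to C7 and N4, and N8 is bonded to N4 and C6.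

The height of the climb and the place of its top along the path have to come from the calculation. The setting, unless another is named: electronic energy, B3LYP-D3(BJ)/def2-SVP, the gas phase, with a barrier measured from the complex of the two partners. By bond order is meant the Wiberg bond order in the IAO basis, by charge the IAO charge.

Take the pairs that must join, C3 with C7 and N8 with C6. 1% into the stretch of the path in which the bonds change, the electronic energy at B3LYP-D3(BJ)/def2-SVP in the gas phase stands at 13.0 kcal/mol above the complex of the two partners; C3-C7 is 2.64 Å long (bond order 0.06), N8-C6 is 2.61 Å long (0.05).

How high is the climb? The calculation finds a barrier that comes to 21.2 kcal/mol in electronic energy above the complex of the two partners at B3LYP-D3(BJ)/def2-SVP in the gas phase. Beside it stands a barrier that comes to 22.6 kcal/mol in electronic energy above the complex of the two partners at ωB97M-V/def2-TZVP//B3LYP-D3(BJ)/def2-SVP in the gas phase.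

Where does the transition state lie? The transition state lies at 31% of the stretch of the path in which the bonds change.

How far along are the forming bonds at the transition state? Early or late is judged here by the bond orders: on average the two forming bonds have come 26% of their way at the transition state (early under 40%, late over 60%), which makes it early; the place on the way, in per cent of the stretch, is a second measure. Along the path the bonds change in one stage.

Once more the eye goes to C3 and C7, and to N8 and C6. 77% into the stretch of the path in which the bonds change, the electronic energy at B3LYP-D3(BJ)/def2-SVP in the gas phase stands at 14.4 kcal/mol below the complex of the two partners; C3-C7 is 1.67 Å long (bond order 0.90), N8-C6 is 1.84 Å long (0.79). The path goes on beyond the point at 77% of that stretch: the energy there is still 33.6 kcal/mol above the minimum at the product end of the path. The step comes out with a -48.0 kcal/mol reaction energy in electronic energy between the minima at the two ends of the path at B3LYP-D3(BJ)/def2-SVP in the gas phase.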